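Let us start with what the drawing gives us. We have a five-membered ring, `CC(C)(C)[C:4]1=[C:10](c2cccnc2)[C:5](=[O:8])[C:7](=[O:6])[O:2]1`, that closes through the oxygen O2. C4 carries a tert-butyl group and C10 carries a pyridyl group, and these two ring carbons share the ring double bond. C5 and C7 are neighbouring ring carbons, each with a carbonyl oxygen: O8 on C5 and O6 on C7. C7 is also bonded to O2.

The step we want to think through is `CC(C)(C)[C:4]1=[C:10](c2cccnc2)[C:5](=[O:8])[C:7](=[O:6])[O:2]1>>CC(C)(C)[C:4]([C:10](c1cccnc1)=[C:5]=[O:8])=[O:2].[C-:7]#[O+:6]`.

The step drawn here, read from left to right, is a loss of carbon monoxide from a furan-2,3-dione to an alpha-oxoketene.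

Let us read the changes off the two sides. O2-C7 and C7-C5 break, and both of these bonds belong to C7. That carbon departs with O6 as carbon monoxide. O2-C4 rises to a double bond, C10-C4 drops to a single bond, and C5-C10 rises to a double bond. O2 ends up as the carbonyl oxygen on C4, and C5 with O8 ends up as the ketene end on C10.

What should this cost? The forecaster reasoned that the two bonds would break in one concerted event with little charge separation. It thought the bond between the two carbonyl carbons would be weak from the start, because both carbons would be electron poor and the carbonyl dipoles would repel. It judged that the tert-butyl and pyridyl groups would not change this picture strongly. For the overall energy, the forecaster reasoned that two sigma bonds would be traded for a strong carbon-oxygen triple bond and a cumulated double bond. It expected the products to lie above the reactant, because the ketene would be a high-energy group and the lost bonds would not be fully compensated.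

So how high is the saddle point? What follows is electronic energy at ωB97M-V/def2-TZVP on geometries from B3LYP-D3(BJ)/def2-SVP in the gas phase wherever nothing else is named, with each barrier counted from the reactant at its lowest located minimum. For this step, the calculation finds a barrier in electronic energy above the reactant at its lowest located minimum at ωB97M-V/def2-TZVP//B3LYP-D3(BJ)/def2-SVP in the gas phase that comes to 33.6 kcal/mol.

The blind forecast of 32.0 kcal/mol for the barrier in electronic energy above the reactant at its lowest located minimum at ωB97M-V/def2-TZVP//B3LYP-D3(BJ)/def2-SVP in the gas phase was 1.6 kcal/mol too low, which counts as a hit.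

Now we keep the geometries and change only the method behind the energy. On the geometries optimised at B3LYP-D3(BJ)/def2-SVP, the saddle point's and those of the minima on both sides, the barrier in electronic energy above the reactant at its lowest located minimum in the gas phase comes to 34.2 kcal/mol at B3LYP-D3(BJ)/def2-SVP, 39.2 kcal/mol at ωB97X-D/def2-SVP, 35.9 kcal/mol at ωB97X-D/def2-TZVP and 33.6 kcal/mol at ωB97M-V/def2-TZVP. Two of these levels we can set directly against the one that supplied the geometries. Set against B3LYP-D3(BJ)/def2-SVP, ωB97X-D/def2-SVP//B3LYP-D3(BJ)/def2-SVP raises the barrier, counted from the reactant at its lowest located minimum, by 5.0 kcal/mol, both in electronic energy in the gas phase. Next, set against B3LYP-D3(BJ)/def2-SVP, ωB97X-D/def2-TZVP//B3LYP-D3(BJ)/def2-SVP raises the barrier, counted from the reactant at its lowest located minimum, by 1.7 kcal/mol, both in electronic energy in the gas phase.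

Where does the step lead? The path closes with a reaction energy in electronic energy between the minima at the two ends of the path at ωB97M-V/def2-TZVP//B3LYP-D3(BJ)/def2-SVP in the gas phase that comes to 16.0 kcal/mol. Beside it stands a reaction energy in electronic energy between the minima at the two ends of the path at B3LYP-D3(BJ)/def2-SVP in the gas phase that comes to 22.4 kcal/mol. We also have a reaction energy in electronic energy between the separate, relaxed molecules of the two sides at ωB97M-V/def2-TZVP//B3LYP-D3(BJ)/def2-SVP in the gas phase that comes to 16.2 kcal/mol. The blind forecast of 6.0 kcal/mol for the reaction energy in electronic energy between the separate, relaxed molecules of the two sides at ωB97M-V/def2-TZVP//B3LYP-D3(BJ)/def2-SVP in the gas phase was 10.2 kcal/mol too low.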